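I start with what is drawn. The azide is `CC[N:6]=[N+:7]=[N-:5]`. An ethyl group sits on N6. N7 is the central nitrogen. N5 is the terminal one and carries no group. The alkyne is `C[C:1]#[C:4]c1ccco1`. The triple bond runs between C1 and C4. C1 bears a methyl group. C4 bears a furan ring, joined through one of its ring carbons. So each carbon of the triple bond has one substituent, and the two substituents differ. The azide has two ends that can bond, N6 and N5. Two bonds must form, one at each end of the azide, and I see two ways to pair them.

Path 1 is this one: `CC[N:6]=[N+:7]=[N-:5].C[C:1]#[C:4]c1ccco1>>CC[n:6]1[n:7][n:5][c:4](-c2ccco2)[c:1]1C`. Here N6-C1 forms and N5-C4 forms. The methyl group ends up beside the ethyl group, and the furan ring ends up beside N5. Path 2 is this one: `CC[N:6]=[N+:7]=[N-:5].C[C:1]#[C:4]c1ccco1>>CC[n:6]1[n:7][n:5][c:1](C)[c:4]1-c1ccco1`. Here N6-C4 forms and N5-C1 forms. The furan ring ends up beside the ethyl group, and the methyl group ends up beside N5. Both products hold a five-membered ring of three nitrogens and two carbons. They differ in where the two groups stand.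

Which pairing has the lower barrier? The forecaster reasoned that the furan ring would push density onto C1 and leave C4 best able to carry partial positive character. The forecaster mistakenly reasoned that N5 would be the nucleophilic end of the azide and that N6 would accept electron density, when in fact the substituted N6 is the nucleophilic end and the terminal N5 the electrophilic one. On that mistaken premise, N5 should meet C4 and N6 should meet C1. The forecaster thought that path 2 would reverse this match and pay an electronic penalty. The forecaster argued that the furan ring beside the ethyl group would add to the penalty on path 2. The forecaster expected that path 1 would have the lower barrier, and that these two effects would set the gap.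

I need a convention now: what follows is electronic energy at ωB97M-V/def2-TZVP on geometries from B3LYP-D3(BJ)/def2-SVP in the gas phase, with each barrier counted from the separated molecules, wherever nothing else is named. On the order of the two paths, the blind forecast that path 1 would have the lower barrier does not hold: the barrier in electronic energy above the separated molecules at ωB97M-V/def2-TZVP//B3LYP-D3(BJ)/def2-SVP in the gas phase on path 2, 19.6 kcal/mol, is lower than that on path 1, 21.0 kcal/mol. The blind forecast of 1.8 kcal/mol for the gap by which path 1 would lie below the other, both barriers taken in electronic energy above the separated molecules at ωB97M-V/def2-TZVP//B3LYP-D3(BJ)/def2-SVP in the gas phase, came out 3.2 kcal/mol too large. In the calculation, path 2 is favoured over path 1, of the paths computed, and the barrier in electronic energy above the separated molecules at ωB97M-V/def2-TZVP//B3LYP-D3(BJ)/def2-SVP in the gas phase of path 1 lies 1.4 kcal/mol above that of path 2.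

Now I walk each path to its saddle point. Both saddle points hold the reacting atoms in a ring of five atoms. One convention for the numbers ahead: the charges are IAO charges and the bond orders are of Wiberg's kind, in the IAO basis, at B3LYP-D3(BJ)/def2-SVP.

I take path 1 now. Its saddle point shows lengths of 2.17 Å for N6-C1 and 2.24 Å for N5-C4 at the transition state of path 1. I want to know how far each bond has come. At the transition state of path 1, N6-C1 and N5-C4 are about equally far along.

I take path 2 next. Its saddle point shows lengths of 2.26 Å for N6-C4 and 2.12 Å for N5-C1 at the transition state of path 2. I ask the same thing here. N5-C1 and N6-C4 are about equally far along at the transition state of path 2.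

Next I place both saddle points on the way from reactants to products. The transition state is early in both paths.

The same azide enters both paths. I compare its two ends. I begin with the ethyl-bearing nitrogen: the charge on N6 at the transition state of path 2, -0.20 e, and that at the transition state of path 1, -0.21 e, are about the same. Now the terminal nitrogen: the charge on N5 at the transition state of path 1, -0.14 e, is more positive than that at the transition state of path 2, -0.18 e.

Does the charge on N5 go along with the barrier here?

In this pair the lower barrier in electronic energy above the separated molecules at ωB97M-V/def2-TZVP//B3LYP-D3(BJ)/def2-SVP in the gas phase goes with the more negative charge on N5 at the transition state.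

Now the two products. For these, the reaction energy in electronic energy between the separate, relaxed molecules of the two sides at ωB97M-V/def2-TZVP//B3LYP-D3(BJ)/def2-SVP in the gas phase on path 2, -74.8 kcal/mol, and that on path 1, -75.7 kcal/mol, are about the same.

I take the two barriers once more, with the method that built the geometries. The barrier in electronic energy above the separated molecules at B3LYP-D3(BJ)/def2-SVP in the gas phase on path 1, 15.9 kcal/mol, is higher than that on path 2, 13.5 kcal/mol.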